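Same in both reactions: the terminal alkyne `C#CCOC(=O)OC`, its side chain with the carbonate group, and the azide chain of three nitrogens that meets it. Same bonds to make as well. Drawn for the cyanomethyl member, the step is `N#CC[N:7]=[N+:8]=[N-:6].COC(=O)OC[C:9]#[CH:1]>>COC(=O)OC[c:9]1[n:7](CC#N)[n:8][n:6][cH:1]1`. Reading the labels: N7 is the nitrogen that carries the substituent, N8 is the central nitrogen, and N6 is the terminal one. C9 is the alkyne carbon that holds the side chain, and C1 is the alkyne carbon that holds hydrogen. N7-C9 forms, N6-C1 forms, and the five-membered ring N7, N8, N6, C1, C9 closes.

The one change: `C[Si](C)(C)[N:7]=[N+:8]=[N-:6]` replaces `N#CC[N:7]=[N+:8]=[N-:6]`, a trimethylsilyl group on N7 in place of the cyanomethyl group. Note for later: this is a direct change, with the group attached to an atom that gains a bond. The alkyne partner is untouched by the swap. The group stays on N7 to the end of the step. In the product `COC(=O)OC[c:9]1[cH:1][n:6][n:8][n:7]1[Si](C)(C)C` it stands on the ring nitrogen next to C9, the ring carbon with the side chain.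

Open questions. How high is the barrier in each member? What happens to N7-C9 at the transition state when the group on N7 changes? Does N6-C1, at the other end of the azide, respond at all? Where does each step end?

Ground rule for the energies: what follows is electronic energy at ωB97M-V/def2-TZVP on geometries from B3LYP-D3(BJ)/def2-SVP in the gas phase, with each barrier counted from the separated molecules, wherever nothing else is named. Going from the cyanomethyl member to the trimethylsilyl member raises the barrier in electronic energy above the separated molecules at ωB97M-V/def2-TZVP//B3LYP-D3(BJ)/def2-SVP in the gas phase by 3.5 kcal/mol, from 15.2 kcal/mol to 18.7 kcal/mol.

Now the transition state of each member, bond by bond. For any talk of bond progress, the bond orders are of Wiberg's kind, in the IAO basis, at B3LYP-D3(BJ)/def2-SVP. The bond to ask about next is N7-C9, the one made at the atom holding the varied group. N7-C9 at the transition state of the cyanomethyl member, 2.28 Å, is longer than that bond at the transition state of the trimethylsilyl member, 2.19 Å. Then N6-C1, at the other end of the azide, and the share of its change that each new bond has made. The two members are about the same in the N6-C1 distance, the share of its change in bond order that N7-C9 has made and the share of its change in bond order that N6-C1 has made, all at the transition state.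

Next, each member on its own, with the two new bonds set against each other. In the cyanomethyl member, N7-C9 at the transition state of the cyanomethyl member, 2.28 Å, is longer than N6-C1, 2.08 Å. Over to the trimethylsilyl member: N6-C1 at the transition state of the trimethylsilyl member, 2.11 Å, is shorter than N7-C9, 2.19 Å. Progress in that member: N6-C1 and N7-C9 are about equally far along at the transition state of the trimethylsilyl member. Along the path as a whole, the transition state is early in both members.

The end of the step, with the ring closed in each product: the reaction energy in electronic energy between the separate, relaxed molecules of the two sides at ωB97M-V/def2-TZVP//B3LYP-D3(BJ)/def2-SVP in the gas phase for the cyanomethyl member, -77.8 kcal/mol, is lower than that for the trimethylsilyl member, -70.4 kcal/mol. A second pair of barriers to keep in these notes: the barrier in electronic energy above the separated molecules at B3LYP-D3(BJ)/def2-SVP in the gas phase for the trimethylsilyl member, 11.3 kcal/mol, is higher than that for the cyanomethyl member, 7.0 kcal/mol.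

And the barrier alongside the N7-C9 distance at the transition state?

In this pair the lower barrier in electronic energy above the separated molecules at ωB97M-V/def2-TZVP//B3LYP-D3(BJ)/def2-SVP in the gas phase goes with the longer N7-C9 distance at the transition state.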